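Exam question: what path does the step `N#Cc1ccc([N:6]=[N+:9]=[N-:8])cc1.COC[C:4]#[CH:5]>>COC[c:4]1[n:6](-c2ccc(C#N)cc2)[n:9][n:8][cH:5]1` take, and how high is its barrier?

The structures come first. In the azide `N#Cc1ccc([N:6]=[N+:9]=[N-:8])cc1` the chain of three nitrogens runs N6, N9, N8. N6 carries the benzene ring, and that ring has a cyano group in the position para to N6. N9 is the central atom with the formal plus charge, and N8 is the terminal atom with the formal minus charge. In the alkyne `COC[C:4]#[CH:5]` the triple bond joins C4 and C5. C4 carries a methoxymethyl group: a methylene carbon, joined through oxygen to a methyl group. C5 is the terminal carbon and carries one hydrogen.

As drawn, from left to right, this step is a 1,3-dipolar cycloaddition of an azide to an alkyne.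

The product `COC[c:4]1[n:6](-c2ccc(C#N)cc2)[n:9][n:8][cH:5]1` shows what has to be made. Two bonds form: N6-C4 and N8-C5. N6, the nitrogen with the benzene ring, becomes bonded to C4, the carbon with the methoxymethyl group. N8, the terminal nitrogen, becomes bonded to C5, the carbon with the hydrogen. The aryl group and the methoxymethyl group thus stand on neighbouring atoms of the new ring. That new ring has five members: three nitrogen atoms and two carbon atoms.

What the drawings leave open has to come from the calculation. What follows is electronic energy at B3LYP-D3(BJ)/def2-SVP in the gas phase, with each barrier counted from the complex of the two partners, wherever nothing else is named. By bond order is meant the Wiberg bond order in the IAO basis, by charge the IAO charge. The path has a single stage.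

Where on this path does the transition state lie?

The transition state is reached at 30% of the stretch of the path in which the bonds change. Judged by how far the bond changes have come at the transition state, 23% on average (under 40% early, over 60% late), the transition state is early; the per cent of the stretch says where it lies on the way, which is another measure.

At the transition state the atoms to watch are the pair N6 and C4 and the pair N8 and C5, and at 30% of the stretch of the path in which the bonds change, the electronic energy at B3LYP-D3(BJ)/def2-SVP in the gas phase is 17.4 kcal/mol above the complex of the two partners, with N6-C4 at 2.28 Å (bond order 0.24), N8-C5 at 2.07 Å (0.35).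

How high is the barrier?

The climb comes out as a 17.4 kcal/mol barrier in electronic energy above the complex of the two partners at B3LYP-D3(BJ)/def2-SVP in the gas phase. Beside it stands a 23.0 kcal/mol barrier in electronic energy above the complex of the two partners at ωB97M-V/def2-TZVP//B3LYP-D3(BJ)/def2-SVP in the gas phase.

Then the same atoms, N6 and C4, N8 and C5, come into view again, and at 75% of the stretch of the path in which the bonds change, the electronic energy at B3LYP-D3(BJ)/def2-SVP in the gas phase is 20.8 kcal/mol below the complex of the two partners, with N6-C4 at 1.82 Å (bond order 0.83), N8-C5 at 1.46 Å (1.12).

At 75% of that stretch the path is not yet at its end: the energy there lies 44.7 kcal/mol above the minimum at the product end of the path. The calculation gives the step a -65.5 kcal/mol reaction energy in electronic energy between the minima at the two ends of the path at B3LYP-D3(BJ)/def2-SVP in the gas phase.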